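The forecaster could see the structures, the bonds that change, the level and the medium. It could see no energy, no length and no bond order from the calculation. The step as drawn is `C/C=[C:3](/O)[O:8]/[CH:5]=[N:4]/N>>C/C=[C:3](/O)[N:4](N)[CH:5]=[O:8]`.

What happens to the atoms? In the reactant, C3 carries a hydroxyl group and O8, and it has a double bond to the carbon that bears the methyl group. O8 is joined to C5, and C5 has a double bond to N4, which carries the amino group. In the product, N4 is bonded to C3, C5 and the amino group, and C5 has a double bond to O8. C3-N4 forms and C3-O8 breaks. C5-O8 rises to a double bond and C5-N4 drops to a single bond. At the transition state, C3, O8, C5 and N4 form a ring of four atoms.

How high should the barrier be? The forecaster reasoned that a shift through a ring of four atoms would be costly. It thought the lone pair of N4 would help, since it would point toward C3 in the ring plane. It expected the amide-like unit of the product to lower the barrier a little. It also expected C3 to be a poor target for the incoming nitrogen, since the hydroxyl group and the adjacent double bond would donate electrons to it. The forecaster judged that these effects would balance at a single figure.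

What should the transition state look like? The forecaster reasoned that both bonds at C3 would be bonds to first-row atoms of similar size. It expected the two partial bonds to stretch to similar lengths, with C3-O8 slightly the shorter. It concluded that the transition state would be central.

How high is the barrier in the calculation? What follows is electronic energy at B3LYP-D3(BJ)/def2-SVP in the gas phase wherever nothing else is named, with each barrier counted from the minimum at the reactant end of the path. From end to end, the step has a reaction energy in electronic energy between the minima at the two ends of the path at B3LYP-D3(BJ)/def2-SVP in the gas phase that comes to -12.4 kcal/mol. The first figure for the climb is a barrier of 56.1 kcal/mol in electronic energy above the minimum at the reactant end of the path at M06-2X/def2-TZVP//B3LYP-D3(BJ)/def2-SVP in the gas phase. The second is a barrier of 52.6 kcal/mol in electronic energy above the minimum at the reactant end of the path at ωB97M-V/def2-TZVP//B3LYP-D3(BJ)/def2-SVP in the gas phase. The third is a barrier of 53.0 kcal/mol in electronic energy above the minimum at the reactant end of the path at B3LYP-D3(BJ)/def2-SVP in the gas phase. The blind forecast of 38.0 kcal/mol for the barrier in electronic energy above the minimum at the reactant end of the path at B3LYP-D3(BJ)/def2-SVP in the gas phase came out 15.0 kcal/mol too low.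

How long are the two bonds at C3? At the ends of the path stand a C3-O8 distance of 1.40 Å at the reactant end of the path and a C3-N4 distance of 1.43 Å at the product end of the path. The transition state has a C3-N4 distance of 1.98 Å at the transition state. The forecast of 1.95 Å for C3-N4 came out 0.03 Å too short, which counts as a hit. The bond to oxygen stands at a C3-O8 distance of 1.96 Å. The forecast of 1.90 Å for C3-O8 came out 0.06 Å too short, which counts as a hit.

How far have the bonds come at that point? The bond orders are of Wiberg's kind, in the IAO basis and the charges are IAO charges. The calculation has C3-N4 with a bond order of 0.39 at the transition state and C3-O8 with a bond order of 0.36. In the rest of the ring stand C5-O8 with a bond order of 1.40 and C5-N4 with a bond order of 1.52. The oxygen carries a charge that reads O8 with a charge of -0.31 e at the reactant end of the path and O8 with a charge of -0.44 e at the transition state. C3-N4 has covered 39% of the way to its product bond order, and C3-O8 has covered 62% of the way to its product bond order. At the transition state, C3-O8 is further along than C3-N4. The path runs in one stage. On average the two forming and breaking bonds stand at 50% of their change in bond order at the transition state. The blind forecast that the transition state would be central holds: the transition state is central.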